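`C/[C:5](=[CH:4]/[C:6](C(F)(F)F)=[O:2])[O:3][C:1](=O)c1ccccc1F`

The bonds to watch are O2-C1 and O3-C1, in the reaction `C/[C:5](=[CH:4]/[C:6](C(F)(F)F)=[O:2])[O:3][C:1](=O)c1ccccc1F>>C[C:5](/[CH:4]=[C:6](/C(F)(F)F)[O:2][C:1](=O)c1ccccc1F)=[O:3]`. O2-C1 forms and O3-C1 breaks.

Take the starting material atom by atom. C5 carries a methyl group and O3, and it is double-bonded to C4. C4 has one hydrogen and is joined to C6. C6 carries a trifluoromethyl group and is double-bonded to O2, so that end of the molecule is a trifluoromethyl ketone. O3 links C5 to C1, the carbonyl carbon of a benzoyl group whose benzene ring has a fluorine next to the point of attachment. This is an enol ester, with the benzoyl group on the oxygen at the methyl end of the chain.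

On the right side the same benzoyl group stands on O2, at the trifluoromethyl end. C1 has changed one partner: its carbonyl oxygen and its ring stay as they were. C4 keeps its hydrogen, and the methyl and trifluoromethyl groups stay on their carbons. The two sides are isomers, and the carbon chain stays in one piece.

The double bonds have to shift to make this work. O2-C6 drops to a single bond and C4-C5 drops to a single bond. C4-C6 rises to a double bond and C5-O3 rises to a double bond. Read along the chain O3, C5, C4, C6, O2: the drawn bonds go single, double, single, double on the left and double, single, double, single on the right. The ketone and the enol ester have traded ends.

How high is the price of handing C1 from O3 to O2?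

Each number in a solvent rests on single points at the gas-phase geometries, in electronic energy at B3LYP-D3(BJ)/def2-SVP, and is set against the gas phase; the barrier is counted from the minimum at the reactant end of the path; up to 0.5 kcal/mol counts as about the same. For this handover of the benzoyl group the calculation finds a barrier of 13.8 kcal/mol in the gas phase. Acetonitrile raises the barrier by 0.8 kcal/mol in the conductor-like model and raises it by 0.5 kcal/mol in SMD: the second counts as about the same as in the gas phase. Toluene raises the barrier by 0.5 kcal/mol in the conductor-like model and raises it by 0.1 kcal/mol in SMD: both count as about the same as in the gas phase. Between the two solvents in the conductor-like model the barrier differs by 0.3 kcal/mol, which counts as about the same. The charges are IAO charges. The labelled atoms as drawn are the carbonyl carbon C1, the oxygens O2 and O3, and the chain carbons C4, C5 and C6: at them O2-C1 forms, O3-C1 breaks, C4-C6 and C5-O3 rise to double bonds, and O2-C6 and C4-C5 drop to single bonds. The labelled atoms bear 0.13 e more charge, whatever its sign, at the transition state than at the reactant end of the path. In every 100 steps computed alike whose labelled atoms bear over 0.10 e more charge, signs aside, at the transition state, acetonitrile in the conductor-like model lowers the barrier in 62, raises it in 17 and leaves it about the same in 21: this step belongs to the 17 with the higher barrier; in SMD acetonitrile leaves this step's barrier about the same.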